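Across `CC(C)(C)[C@H:2]1[CH:7]=[C:1](C(F)(F)F)[O:5]1>>CC(C)(C)/[CH:2]=[CH:7]/[C:1](C(F)(F)F)=[O:5]`, the one bond that has to be broken is O5-C2, and no bond has to be made between atoms that start apart. The reactant is a four-membered ring of one oxygen and three carbons that holds one double bond. Its saturated ring carbon, C2, carries a hydrogen and a tert-butyl group and is a stereocentre. Its neighbour in the ring, C7, carries one hydrogen and is doubly bonded to C1. C1 carries the trifluoromethyl group and is joined to O5, the ring oxygen, which links it back to C2. When the ring opens at O5, an open chain results: O5-C1 rises to a double bond, the carbonyl of a ketone at C1; C7-C2 rises to a double bond, drawn trans; and C1-C7 drops to a single bond. C2 has ceased to be a stereocentre, and O5 is now bonded to C1 alone.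

For this reaction's class there is a card (a summary in numbers, counted over reactions of one class), made from 54 reactions that we computed ourselves; as drawn, each is a four-electron ring opening of a 2H-oxete; all of them start from a 2H-oxete with a group at position 2, the saturated carbon, a 3-methyl or 4-methyl-2H-oxete with a group at position 2, a 2-methyl-2H-oxete with a group at position 3 or 4, or a 2H-oxete with a trifluoromethyl group at position 4 and a group at position 2; for each the path counted is the one that forms the new stereogenic double bond in the (E) form. The setting: electronic energy, ωB97M-V/def2-TZVP//B3LYP-D3(BJ)/def2-SVP, the gas phase; a barrier is measured from the minimum at the reactant end of the path. On the card the middle eight tenths of the barriers run from 15.2 kcal/mol to 27.5 kcal/mol, around a median of 21.2 kcal/mol. On its own members, one left out at a time, the card's estimate errs by 3.9 kcal/mol on the mean and stays within two kcal/mol for 31% of them. Estimated from the other members alone, this reaction's barrier is 21.1 kcal/mol. Computed, this reaction's barrier comes to 25.4 kcal/mol. That lies inside the span of the card's middle eight tenths. Estimate and calculation lie 4.3 kcal/mol apart, the estimate too low; on the mean the card errs by 3.9 kcal/mol, so this miss is about as large. At the saddle point, for O5-C2 the card's middle eight tenths run from 1.96 Å to 2.01 Å, the card's estimate is 1.98 Å, the calculated length 2.02 Å.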